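The bonds to make and to change are all in this drawing: `COC(=O)[C:5]#[N+:1][S-:7].COC(=O)[C:2](SC)=[CH2:6]>>COC(=O)[C:5]1=[N:1][S:7][CH2:6][C@:2]1(SC)C(=O)OC`. As drawn, from left to right, this step is a 1,3-dipolar cycloaddition of a nitrile sulfide to an alkene.

Two bonds have to be made, C5-C2 and S7-C6. Two others each give up one bond order in the drawing: C5-N1 goes from a triple to a double bond, and C2-C6 drops to a single bond. Neither of these two is lost outright, so the step as drawn breaks no bond.

Take the nitrile sulfide `COC(=O)[C:5]#[N+:1][S-:7]`. Its working part is a chain of three atoms, C5, N1 and S7. C5 carries a methyl ester group, N1 bears the formal positive charge, and S7, at the other end of the chain, bears the formal negative charge and has no further substituent.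

The alkene `[CH2:6]=[C:2](SC)C(=O)OC` has two unlike ends. C2 carries two substituents, a methylthio group and a methyl ester group, while C6 is a bare methylene end with its two hydrogens. The pairing as drawn joins C5, the ester-bearing carbon of the chain, to the doubly substituted C2, and joins S7 to the methylene carbon C6.

New in the product is a five-membered ring of C5, N1, S7, C6 and C2, with the sulfur and the nitrogen bonded to each other and the formal charges gone. C2 is now a quaternary stereocentre bearing the methylthio group and its ester, and the neighbouring ring carbon C5 keeps the other ester on its double bond to N1.

On geometries from B3LYP-D3(BJ)/def2-SVP throughout: electronic energies in the gas phase, with barriers from the complex of the two partners. From the separated molecules this step's barrier at B3LYP/def2-SVP reads 14.4 kcal/mol; they first bind to a complex 4.1 kcal/mol below them, and from that complex the barriers here are counted. The depth of the complex is no sharp number here: in a double-zeta basis close partners borrow each other's basis functions, and that lowers both the complex and the transition state by a few kcal/mol against the separated molecules. This step's barrier reads 18.5 kcal/mol at B3LYP/def2-SVP and 14.9 kcal/mol at B3LYP-D3(BJ)/def2-SVP, a move by -3.6 kcal/mol. That move has a median of -2.7 kcal/mol in its class (667 steps computed alike) and runs from -3.8 kcal/mol to -1.2 kcal/mol in eight of ten: this step lies inside that span. What to allow for on a next step of this class computed alike: 1.5 kcal/mol around the barrier at B3LYP/def2-SVP with the class's median added, as in eight of ten or more of these steps. On this step itself 18.5 kcal/mol with the median added gives 15.8 kcal/mol, 0.9 kcal/mol from the 14.9 kcal/mol at B3LYP-D3(BJ)/def2-SVP: within that allowance; without the median added the miss is 3.6 kcal/mol; this step is one of the 667 steps counted.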